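As drawn in `[CH2:6]=[CH2:3].O=[CH:4]NO>>O=[C:4](NO)[CH2:3][CH3:6]`, the alkene carbons C3 and C6 of ethene bear two hydrogens each and share the double bond, while C4 of the other molecule bears a doubly bonded oxygen, a nitrogen and the hydrogen H4, and that nitrogen carries a hydroxyl group and a hydrogen of its own. The class of this step gathers steps that start from two molecules, drawn from a public data set and recomputed at one level, in each of which, as here, a carbon-carbon bond forms, a carbon-hydrogen bond forms, a carbon-hydrogen bond breaks and a carbon-carbon double bond becomes a single bond. Membership goes by the changing bonds and by which of them share an atom, not by what else the molecules bear; the largest member has 10 non-hydrogen atoms. The second molecule is a formamide with a hydroxyl group on its nitrogen; C4 is its carbonyl carbon and H4 its formyl hydrogen. The step adds this carbon and this hydrogen across the alkene, one to each end. C4-H4 breaks, C3-C4 forms at one end of the alkene, C6-H4 forms at the other, and C3-C6 drops to a single bond. At the saddle point the reacting atoms stand in a ring of four atoms, running C3, C4, H4, C6. The product, `[CH3:6][CH2:3][C:4](=O)NO`, bears an ethyl group on the carbonyl carbon: C4 now holds C3 in the place of H4, C3 is a methylene carbon, and C6 is a methyl end with three hydrogens. The two barriers are taken from the separated molecules; one level serves throughout, B3LYP-D3(BJ)/def2-SVP, for geometries and harmonic frequencies too; free energies are for ideal gases at 1 atm each, 298.15 K; in this class two molecules meet at the saddle point. A Gibbs free energy of activation adds to the electronic barrier the changes in zero-point energy, thermal enthalpy and, times minus the temperature, entropy. In free energy the barrier of this step reads 80.1 kcal/mol, in electronic energy 69.3 kcal/mol: they differ by the correction, +10.8 kcal/mol. Two molecules become one unit at the saddle point, so free motion turns into vibration: the entropy term alone comes to +12.0 kcal/mol. The class is counted over 72 steps: their median correction is +12.5 kcal/mol, and four in five of them fall between +10.0 kcal/mol and +14.5 kcal/mol; the step told here lies inside that range. To estimate a further step of this class, add 12.5 kcal/mol to its electronic barrier and expect to be within 2.5 kcal/mol, as for at least four in five counted steps. Applied here the rule yields 81.8 kcal/mol, the calculation 80.1 kcal/mol; that leaves 1.7 kcal/mol, which is inside the margin.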